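`CCO/[C:5](=[CH:10]/[N-:9][N+:6]#[C:1]C)[CH3:3]`

We have to break H3-C3 and make H3-C1, and here is the step on the board: `CCO/[C:5](=[CH:10]/[N-:9][N+:6]#[C:1]C)[CH3:3]>>CCO[C:5](/[CH:10]=[N:9]\[N:6]=[CH:1]\C)=[CH2:3]`.

The step drawn here, read from left to right, is a [1,6] shift of hydrogen from a methyl group, cis to the dipole on the far carbon of the vinyl group, to the nitrile carbon of an N-vinyl nitrile imine, giving an azine. This shift is one of two rival steps of this nitrile imine, and this calculation does not show it to beat the other, ring closure to a 4H-pyrazole.

Let us walk along the left-hand structure atom by atom. C3 is the methyl carbon and carries H3. C3 is bonded to C5, and C5 also carries the ethoxy group. C5 is double-bonded to C10, a carbon with one hydrogen. C10 is bonded to N9, which bears the formal negative charge. N9 is bonded to N6, which bears the formal positive charge, and N6 is triple-bonded to C1, which carries the other methyl group. The chain from C3 to C1 thus runs through C5, C10, N9 and N6.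

Now the right-hand structure. The former H3 stands on C1, and C3 is left as a methylene end with two hydrogens. The formal charges are gone, and both sides are neutral overall. C3-C5 rises to a double bond, C5-C10 drops to a single bond, C10-N9 rises to a double bond, and N6-C1 is drawn double where it was triple. N6-N9 is drawn single on both sides. The ethoxy group on C5 and the methyl group on C1 are drawn unchanged.

For the walk along the path, unless the sentence names something else, read every energy as electronic energy at B3LYP-D3(BJ)/def2-SVP in the gas phase and every barrier as measured from the minimum at the reactant end of the path. Throughout, the bond orders are of Wiberg's kind, in the IAO basis.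

We look at H3 and its two neighbours, C3 and C1. 25% into the stretch of the path in which the bonds change, the electronic energy at B3LYP-D3(BJ)/def2-SVP in the gas phase stands at 12.5 kcal/mol above the minimum at the reactant end of the path; H3-C1 is 1.80 Å long (bond order 0.10), H3-C3 is 1.12 Å long (0.84).

Where does the transition state lie? The transition state comes at 55% of the stretch of the path in which the bonds change. How high does it stand? The climb comes out as a barrier of 19.6 kcal/mol above the minimum at the reactant end of the path, in electronic energy at B3LYP-D3(BJ)/def2-SVP in the gas phase. Beside it stands a barrier of 21.0 kcal/mol above the minimum at the reactant end of the path, in electronic energy at ωB97M-V/def2-TZVP//B3LYP-D3(BJ)/def2-SVP in the gas phase. Is the transition state early, central or late? Early or late is judged here by the bond orders: on average the two forming and breaking bonds have come 47% of their way at the transition state (early under 40%, late over 60%), which makes it central; the place on the way, in per cent of the stretch, is a second measure. The path has a single stage.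

Back to H3, and to the two bonds H3-C1 and H3-C3. 97% into the stretch of the path in which the bonds change, the electronic energy at B3LYP-D3(BJ)/def2-SVP in the gas phase stands at 3.8 kcal/mol above the minimum at the reactant end of the path; H3-C1 is 1.10 Å long (bond order 0.87), H3-C3 is 1.99 Å long (0.05). From the point at 97% of that stretch the energy has 24.7 kcal/mol yet to fall to the minimum at the product end of the path. The step as a whole carries a -20.9 kcal/mol reaction energy between the minima at the two ends of the path, in electronic energy at B3LYP-D3(BJ)/def2-SVP in the gas phase. With the geometries unchanged, a better level, ωB97M-V/def2-TZVP, gives this step a reaction energy of -28.8 kcal/mol.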